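`COc1ccc([Se@@:4]([CH2:1][CH3:6])=[O:8])cc1`

One bond has to be made and two have to be broken: H6-O8 forms, while H6-C6 and C1-Se4 break, in this reaction: `COc1ccc([Se@@:4]([CH2:1][CH3:6])=[O:8])cc1>>[CH2:6]=[CH2:1].COc1ccc([Se:4][OH:8])cc1`. The step drawn here, read from left to right, is a selenoxide syn elimination. What do you have on the left? One neutral molecule, `[CH3:6][CH2:1][Se@@:4](=[O:8])c1ccc(OC)cc1`, with no formal charge drawn on any atom. Its selenium, Se4, carries three groups: an ethyl group, an oxygen, O8, drawn with a double bond, and a benzene ring. That ring has a methoxy group para to the selenium, and no bond of the ring or of the methoxy group stands among the changes. Se4 is also drawn with a defined configuration. Now take the ethyl group apart. C1 is its methylene carbon, the one attached to Se4. C6 is its methyl carbon, attached to C1 and carrying three hydrogens, and H6 is one of those three. Where does H6 have to go? Read along the chain of named atoms, from O8 to Se4, on to C1, on to C6, and you reach H6 at the far end: the hydrogen ends up on the oxygen at the other end of that chain. And what comes out on the right? Two molecules from one. In `[CH2:6]=[CH2:1]`, C6-C1 has risen to a double bond, and each carbon bears two hydrogens. In `COc1ccc([Se:4][OH:8])cc1`, Se4 bears the ring and O8, now through a single bond, and O8 bears the former H6. Both barriers are electronic energies in the gas phase, counted from the reactant at its lowest located minimum, on geometries from B3LYP-D3(BJ)/def2-SVP. Between M06-2X/def2-TZVP and ωB97M-V/def2-TZVP this step's barrier moves by +1.0 kcal/mol: from 26.2 kcal/mol to 27.2 kcal/mol. Its class, 62 steps computed alike, has a median of +0.8 kcal/mol for that change, with eight of ten from +0.4 kcal/mol to +1.1 kcal/mol: this step lies inside that span. In eight of ten or more of these steps the class's median, added to the barrier at M06-2X/def2-TZVP, gave the barrier at ωB97M-V/def2-TZVP to within 0.4 kcal/mol: on a next step of the class computed alike allow for that much. For this step the sum is 27.0 kcal/mol and the barrier at ωB97M-V/def2-TZVP 27.2 kcal/mol: 0.2 kcal/mol apart, within the allowance; with nothing added the two barriers lie 1.0 kcal/mol apart; this step is one of the 62 steps counted.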